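What can be read off the drawing before anything is trusted? Difluorocarbene, `F[C]F`, meets the alkyne `C#CC(C)(C)c1ccccc1` in the phenyl member, `[F:4][C:2][F:8].CC(C)(c1ccccc1)[C:5]#[CH:1]>>CC(C)(c1ccccc1)[C:5]1=[CH:1][C:2]1([F:4])[F:8]`. In the ethyl member the alkyne is `C#CC(C)(C)CC`, and the step is `[F:4][C:2][F:8].CCC(C)(C)[C:5]#[CH:1]>>CCC(C)(C)[C:5]1=[CH:1][C:2]1([F:4])[F:8]`. The carbene carbon is C2, and it carries both fluorines. The triple bond joins C1 and C5. C1 carries one hydrogen. C5 carries a quaternary carbon with two methyl groups. On that quaternary carbon sits the one group that differs, phenyl in one member and ethyl in the other. This group stands next to C5 and gains no bond of its own. Two bonds form in the same step, C2-C1 and C2-C5. The product is drawn as a three-membered ring.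

What could a change at that distance do to the barrier? The forecaster reasoned that the near surroundings of C5 would be the same in both members. It reasoned that a phenyl group would draw slightly on the electrons of the triple bond through the saturated carbon, raising the barrier by a small amount. The forecaster argued that the ring would also offer the fluorines of the carbene a weak attractive contact, pulling the barrier down by a similar amount. The forecaster concluded that these two effects would cancel and that the two barriers should coincide, with neither member preferred.

What follows is electronic energy at ωB97M-V/def2-TZVP on geometries from B3LYP-D3(BJ)/def2-SVP in the gas phase, with each barrier counted from the separated molecules, wherever nothing else is named. On the ordering of the pair, the blind forecast that the two barriers would come out about the same does not hold: the barrier in electronic energy above the separated molecules at ωB97M-V/def2-TZVP//B3LYP-D3(BJ)/def2-SVP in the gas phase for the phenyl member, 12.2 kcal/mol, is higher than that for the ethyl member, 11.1 kcal/mol. The blind forecast of 0.4 kcal/mol for the gap between the two barriers in electronic energy above the separated molecules at ωB97M-V/def2-TZVP//B3LYP-D3(BJ)/def2-SVP in the gas phase came out 0.7 kcal/mol too small. Read from one member to the other, the barrier in electronic energy above the separated molecules at ωB97M-V/def2-TZVP//B3LYP-D3(BJ)/def2-SVP in the gas phase of the ethyl member lies 1.1 kcal/mol below that of the phenyl member.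

What has to be known next is how each transition state looks. By bond order is meant the Wiberg bond order in the IAO basis, by charge the IAO charge, at B3LYP-D3(BJ)/def2-SVP. The changed group stands next to C5. The first distance to ask about is therefore the one from C2 to that carbon, set against the one to C1. C2-C1 at the transition state of the phenyl member, 2.49 Å, is longer than C2-C5, 1.96 Å. C2-C5 at the transition state of the ethyl member, 1.96 Å, is shorter than C2-C1, 2.49 Å. And the charges on the three reacting carbons, member against member? The two members are about the same in the C2-C1 distance, the C2-C5 distance, the charge on C2, the charge on C1 and the charge on C5, all at the transition state. Where on the path do these saddle points stand? The transition state is early in both members.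

Where does the step end? The reaction energy in electronic energy between the separate, relaxed molecules of the two sides at ωB97M-V/def2-TZVP//B3LYP-D3(BJ)/def2-SVP in the gas phase for the phenyl member, -51.0 kcal/mol, and that for the ethyl member, -51.2 kcal/mol, are about the same. The last question concerns the geometry's own level, where the barrier in electronic energy above the separated molecules at B3LYP-D3(BJ)/def2-SVP in the gas phase for the ethyl member, 4.2 kcal/mol, is lower than that for the phenyl member, 5.7 kcal/mol.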